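`C[C@]1(C=O)C[C@:6]2(C)[N:2]=[CH:3][C@H:8]1[N:9]=[N:4]2>>C[C@]1(C=O)C[C:6](C)=[N:2][CH:3]=[CH:8]1.[N:9]#[N:4]`

`CC[C@@]1(C)C[C@:6]2(C)[N:2]=[CH:3][C@H:8]1[N:9]=[N:4]2>>CC[C@@]1(C)C[C:6](C)=[N:2][CH:3]=[CH:8]1.[N:9]#[N:4]`

As drawn, from left to right, either reaction is a retro-Diels-Alder loss of dinitrogen from the bridged adduct of an azine and an alkene or allene.

The formyl member and the ethyl member are built on the same bicyclic skeleton, and the same bonds change in each. Look at the two bridgeheads: C6 carries a methyl group and C8 carries a hydrogen. Three bridges of two atoms each join them. One is the nitrogen pair N4-N9, with its double bond. The second is the carbon-nitrogen pair C3-N2, also with a double bond, where N2 sits on C6 and C3 sits on C8. The third is all carbon: a methylene on C6 and a quaternary ring carbon on C8.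

Two bonds break, C6-N4 and N9-C8, and no bond forms between atoms that were apart. N4-N9 ends up as the triple bond of a free dinitrogen molecule. In the remaining ring, C6-N2 rises to a double bond, C8-C3 rises to a double bond, and C3-N2 drops to a single bond. That organic product is a six-membered ring holding one nitrogen atom.

The one difference sits on the quaternary ring carbon, which also bears a methyl group in both molecules. The formyl member has a formyl group there and the ethyl member has an ethyl group. This carbon takes no part in the bond changes as drawn, but it stands right next to C8, an atom that loses a bond.

At 1.0 kcal/mol or less a gap counts as too close to call; all barriers here come from one level, B3LYP-D3(BJ)/def2-SVP, in the gas phase; the geometries come from B3LYP-D3(BJ)/def2-SVP for both kinds of energy, the harmonic frequencies from the same level; the two barriers have the same kind of zero: the reactant at its lowest located minimum; for the free energies every molecule counts as an ideal gas at 1 atm and 298.15 K.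

In electronic energy one finds a barrier of 6.9 kcal/mol for the formyl member and of 8.0 kcal/mol for the ethyl member: the two lie 1.1 kcal/mol apart, and the formyl member has the lower barrier.

In free energy the barrier is 4.8 kcal/mol for the formyl member and 5.9 kcal/mol for the ethyl member; the formyl member's is the lower by 1.1 kcal/mol.

Between electronic energy and free energy the two barriers move by -2.1 kcal/mol (the formyl member) and -2.1 kcal/mol (the ethyl member): taken as the ethyl member's barrier less the formyl member's, the gap is +1.1 kcal/mol before the change and after, the same to the tenth.

Taking the counted pairs of the class together, 416 pairs of 385 reactions, by size, the median move is 2.2 kcal/mol for a barrier and 0.1 kcal/mol for a gap, and eight gaps of ten move by 0.3 kcal/mol or less; taken over the 71 pairs whose gap is called in electronic energy: the same order in free energy in 44, the other order in none, too close to call in 27; the class's count takes in this pair too.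

For a further pair of this class, the gap in electronic energy carries over to free energy as it is, within 0.3 kcal/mol in eight cases of ten; a single barrier is another matter: its median move, 2.2 kcal/mol, is at least twice the gap's, 0.1 kcal/mol; what is counted is what the change of the kind of energy does to a pair's gap, not the error of the harmonic treatment.

With 0.0 kcal/mol, the move of this pair's gap lies within the allowance of 0.3 kcal/mol; and the order stands: the lower barrier is the formyl member's in electronic energy and in free energy.

How often such an estimate holds was counted on some computed cases of the class; for further cases it may hold less often.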